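Which atoms would pair up was the forecaster's first thought on seeing the structures. The step is drawn as `O=c1o[cH:8][cH:3][c:9](-c2ccccc2)[cH:2]1.CS[C:7]#[CH:1]>>CS[C:7]1=[CH:1][C@@H:2]2C(=O)O[C@H:8]1[CH:3]=[C:9]2c1ccccc1`. As drawn, from left to right, this step is a Diels-Alder reaction of a 2-pyrone with an alkyne. Partner A is `O=c1[cH:2][c:9](-c2ccccc2)[cH:3][cH:8]o1`, which bears C2, C3, C8 and C9, and partner B is `[CH:1]#[C:7]SC`, which bears C1 and C7. In the six-membered ring of partner A, the chain C8, C3, C9, C2 runs from the carbon bound to the ring oxygen to the carbon bound to the carbonyl carbon, and C9 bears the phenyl group. In partner B, C7 bears the methylthio group and C1 is the terminal alkyne carbon. Two bonds form, C2-C1 and C8-C7. On the right of the drawing, C3 and C9 are joined by a double bond, C1-C7 is drawn as a double bond, and the carbonyl carbon and the ring oxygen bridge C2 and C8.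

The forecaster reasoned that the carbonyl would draw electron density from C2 and that the ring oxygen would push density into C8, and so mistook the polarity of the pyrone, in which these groups make C2 the nucleophilic end and C8 the electrophilic one. It reasoned that the sulfur lone pair would push density onto C1 and leave C7 as the electrophilic end. On that mistaken view of the pyrone, pairing C2 with C1 and C8 with C7 should join complementary ends. The forecaster expected unequal forming bonds from this supposed match, with C2-C1 the shorter and C8-C7 the longer at the transition state. An alkyne should react less readily than an alkene, and the pyrone ring would give up its delocalization on the way to the bicyclic product. The forecaster judged that these costs would offset part of the supposed electronic match in the barrier above the complex. The transition state was expected to sit central on the path.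

The geometry of the saddle point comes first. The optimised structure has C2-C1 at 2.15 Å at the transition state, and the forecast of 2.15 Å for C2-C1 came out exactly right, which counts as a hit. At the second new bond the same structure has C8-C7 at 2.33 Å; the forecast of 2.60 Å for C8-C7 came out 0.27 Å too long. The path ends with C2-C1 at 1.53 Å at the product end of the path and C8-C7 at 1.53 Å.

Bond orders add to these distances. By bond order is meant the Wiberg bond order in the IAO basis, by charge the IAO charge, at B3LYP-D3(BJ)/def2-SVP. The two new links carry C2-C1 with a bond order of 0.36 at the transition state and C8-C7 with a bond order of 0.28. The ring of partner A shows C9-C3 with a bond order of 1.37, C2-C9 with a bond order of 1.33 and C3-C8 with a bond order of 1.42. Between the alkyne carbons of partner B lies C1-C7 with a bond order of 2.35. Along the path the bonds change in one stage. On the scale of the whole path, C2-C1 has made 37% of its change in bond order at the transition state, and C8-C7 has made 29% of its change in bond order. On average the two forming bonds stand at 33% of their change in bond order. The saddle point also has a synchronicity of 0.87 at the transition state. As for its place on the path, the blind forecast that the transition state would be central does not hold: the transition state is early.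

The energetics come next. Energies are given in free energy (harmonic, 1 M) at ωB97M-V/def2-TZVP//B3LYP-D3(BJ)/def2-SVP in the gas phase, unless something else is named, and a barrier is counted from the complex of the two partners. The frontier orbitals of partner A are the HOMO of partner A at -6.5 eV at B3LYP-D3(BJ)/def2-SVP and the LUMO of partner A at -2.1 eV at B3LYP-D3(BJ)/def2-SVP. Those of partner B are the HOMO of partner B at -6.2 eV at B3LYP-D3(BJ)/def2-SVP and the LUMO of partner B at -0.1 eV at B3LYP-D3(BJ)/def2-SVP. Between the two molecules, the gap from the HOMO of partner B to the LUMO of partner A at B3LYP-D3(BJ)/def2-SVP, 4.0 eV, is smaller than the gap from the HOMO of partner A to the LUMO of partner B at B3LYP-D3(BJ)/def2-SVP, 6.4 eV. The cost of reshaping the partners can then be set against what they regain from each other: the 16.7 kcal/mol of electronic energy to distort partner A, the 13.3 kcal/mol of electronic energy to distort partner B and the electronic interaction energy of -14.3 kcal/mol between them add up to the barrier of 15.7 kcal/mol in electronic energy above the separated molecules at B3LYP-D3(BJ)/def2-SVP in the gas phase. Of the two reshaping costs, the electronic distortion energy of partner A at B3LYP-D3(BJ)/def2-SVP in the gas phase, 16.7 kcal/mol, is larger than that of partner B, 13.3 kcal/mol. Across the whole step the calculation gives a reaction energy of -28.0 kcal/mol in free energy (harmonic, 1 M) between the minima at the two ends of the path at ωB97M-V/def2-TZVP//B3LYP-D3(BJ)/def2-SVP in the gas phase. For the climb itself, the computed profile has a barrier of 29.3 kcal/mol in free energy (harmonic, 1 M) above the complex of the two partners at ωB97M-V/def2-TZVP//B3LYP-D3(BJ)/def2-SVP in the gas phase. The blind forecast of 26.0 kcal/mol for the barrier in free energy (harmonic, 1 M) above the complex of the two partners at ωB97M-V/def2-TZVP//B3LYP-D3(BJ)/def2-SVP in the gas phase came out 3.3 kcal/mol too low.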